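`[Pd+:4]<-1<-2([c:6]3cnc(nc3N(NC(OC(C)(C)C)=O)Cc3ccco3)C#N)(<-[P:5](C)(c3c(cccc3)[P:2]2(C)C)C)<-[CH2:1]=[CH2:3]1`

Both sides of this step carry the same pyrimidine, with its nitrile on the carbon between the ring nitrogens and, on the carbon beside C6, a hydrazine arm holding a furanylmethyl group and a tert-butyl carbamate, and P2 and P5 stay on Pd4 throughout. Here is the step: `[Pd+:4]<-1<-2([c:6]3cnc(nc3N(NC(OC(C)(C)C)=O)Cc3ccco3)C#N)(<-[P:5](C)(c3c(cccc3)[P:2]2(C)C)C)<-[CH2:1]=[CH2:3]1>>[Pd+:4]<-12<-3(<-[P:5](C)(C)c4c(cccc4)[P:2]1(C)C)<-[cH]1nc(nc(N(NC(OC(C)(C)C)=O)Cc4occc4)[c:6]13[CH2:1][CH2:3]2)C#N`. The step is the shift of an aryl carbon from cationic palladium to a bound alkene. In the drawing C6-C1 forms while Pd4-C1 breaks and Pd4-C6 loosens. The neural network potential OrbMol v2 yielded both energies and geometries. Now read the metal at the start: Pd4 holds the ring through C6, ethene through C1 and C3, and the chelate through its phosphorus atoms. The ligands on Pd4 at the start include bis(dimethylphosphino)benzene. This is one step of the cycle, from a complex treated as already formed. The system is a cation with one charge, computed without a counterion. Neither the furan nor the carbamate is bonded to Pd4 in either drawing. At the end, C1 and C3 form an ethane link between ring carbon C6 and the metal.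

The drawing still leaves some matters open. Does the alkene have to turn first? The alkene starts in the plane of the other ligands, so no turn from an upright form is in the barrier. How are the ligands arranged around Pd4? On Pd4, C6 lies opposite P5 at the start and C3 opposite P2 at the end; rearranged forms were not examined. Where does the pyrimidine finish? The ring that moved stays on Pd4 at the end, side-on through C6 and its neighbour.

How far along is the new bond at the top of the path? At the saddle point C6-C1 reads 2.02 Å; it is 2.73 Å in the first minimum and 1.53 Å in the second minimum. What happens meanwhile to the bonds around it? Pd4-C6 passes from 2.06 Å in the first minimum to 2.12 Å at the transition state. Pd4-C1 runs from 2.33 Å in the first minimum to 2.38 Å at the transition state and to 2.73 Å in the second minimum. C3-C1 passes from 1.36 Å through 1.42 Å at the saddle to 1.53 Å. The other contacts on the metal move along with these. Pd4-C3 passes from 2.12 Å at the saddle to 2.06 Å in the second minimum. Pd4-P5 moves from 2.33 Å through 2.26 Å in the transition state to 2.22 Å, and Pd4-P2 runs from 2.26 Å in the first minimum to 2.30 Å at the saddle and to 2.36 Å in the second minimum.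

OrbMol v2 imitates ωB97M-V/def2-TZVPD, and a small network trained at that level on similar steps corrected the electronic energies. Now for the energies, read in order from the starting complex. Gas-phase electronic energy is meant, measured from the starting minimum, where nothing else is named. The forward path crosses a 10.2 kcal/mol barrier in electronic energy. The path started from one starting conformer. The end lies 14.6 kcal/mol below the start in electronic energy, and the profile also holds a barrier that comes to 24.8 kcal/mol in electronic energy for the way back. The same three points give a free energy barrier of 10.9 kcal/mol at 298 K and one atmosphere (low modes after Grimme), and in free energy at 298 K the end lies at -13.0 kcal/mol against the start. Thermal terms were taken from the uncorrected potential.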